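Notes to self on this ring step. Start with what the forecaster had in front of it: the structures, the bonds that change, the level, the medium and the question. It saw nothing of the calculation: no energy, no length, no bond order. What it could read is what I should read first, so the drawing goes down here before anything else.

The step: `C[C:3]1(C)[CH:8]=[C:2](c2ccc(F)cc2)[CH:9]=[CH:1][S:7]1>>C[C:3](C)=[CH:8]/[C:2](c1ccc(F)cc1)=[CH:9]\[CH:1]=[S:7]`.

The step drawn here, read from left to right, is a six-electron ring opening of a 2H-thiopyran, in which the bond from sulfur to the saturated ring carbon breaks, to an open-chain thiocarbonyl compound with a cis middle double bond.

Now the drawing, atom by atom. The ring on the left has six atoms, and one of them is sulfur. S7 is joined to C3 and to C1. C3 is the saturated carbon and bears the two methyl groups. C2 bears the fluorophenyl group and stands between C8 and C9. The ring's double bonds are C8-C2 and C9-C1. Counting along the open chain on the right from the dimethyl end gives C3, C8, C2, C9, C1, S7, and the double bonds there are C3-C8, C2-C9 and S7-C1. So S7-C3 breaks. C3-C8, C2-C9 and S7-C1 each rise to a double bond, while C8-C2 and C9-C1 each drop to a single bond. The methyl groups and the fluorophenyl ring are drawn alike on both sides.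

The forecaster reasoned from the new double bond to sulfur. It reasoned that this would be a weak pi bond, and that the open chain should lie well above the ring. The forecaster concluded that such a climb should give a transition state closer to the product than to the reactant, a late one. The forecaster reasoned that the sulfur-carbon bond would have to stretch considerably past a normal single bond before the pi system could relax into the open chain. The forecaster pictured the barrier as two costs in one: the disruption of what it mistook for cyclic conjugation (the saturated C3 in fact interrupts the ring's pi system) and the climb to the open chain. It expected the two methyl groups on C3 to pay back part of that, since they should weaken the breaking bond.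

Now the calculation, geometry to begin with. The optimised saddle point has a single imaginary frequency of 255i cm-1. How far has the breaking bond stretched there? The ring starts with S7-C3 at 1.86 Å at the reactant end of the path and reaches S7-C3 at 2.62 Å at the transition state. The forecast of 2.45 Å for S7-C3 proved 0.17 Å too short.

Next come the electrons, and a note on the terms: the charges are IAO charges and the bond orders are of Wiberg's kind, in the IAO basis, at B3LYP-D3(BJ)/def2-SVP. Sulfur starts with a charge of 0.16 e on S7 at the reactant end of the path and then has a charge of -0.07 e on S7 at the transition state. Its carbon partner starts with a charge of -0.01 e on C3 at the reactant end of the path and then has a charge of 0.13 e on C3 at the transition state.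

What about the bonds along the path? Along the path the bonds change in one stage. The bond that breaks stands at an S7-C3 bond order of 0.28 at the transition state, and S7-C3 has covered 72% of the way to its product bond order. The bonds drawn double in the open chain show an S7-C1 bond order of 1.53, a C3-C8 bond order of 1.47 and a C2-C9 bond order of 1.37. The bonds drawn double in the ring show a C8-C2 bond order of 1.31 and a C9-C1 bond order of 1.40. The blind forecast that the transition state would be late holds: this is a late transition state.

Now the energy, and the convention for these notes: the setting, unless another is named: electronic energy, PBE0-D3(BJ)/def2-TZVP//B3LYP-D3(BJ)/def2-SVP, the gas phase, with a barrier measured from the minimum at the reactant end of the path. Between ring and open chain stands a reaction energy that comes to 21.7 kcal/mol in electronic energy between the minima at the two ends of the path at PBE0-D3(BJ)/def2-TZVP//B3LYP-D3(BJ)/def2-SVP in the gas phase. Does the medium touch the climb? At B3LYP-D3(BJ)/def2-SVP, in electronic energy, the SMD (solvation model based on density) continuum model of acetonitrile in place of the gas phase moves the barrier, counted from the reactant at its lowest located minimum, by 0.4 kcal/mol: the two values count as about the same. The other end of the polarity range of media in these runs reads the same way: at B3LYP-D3(BJ)/def2-SVP, in electronic energy, the SMD (solvation model based on density) continuum model of toluene in place of the gas phase moves the barrier, counted from the reactant at its lowest located minimum, by 0.3 kcal/mol: the two values count as about the same. Back to the gas phase for the height itself. Level after level on the same structures (the saddle point and the minima on both sides, from B3LYP-D3(BJ)/def2-SVP), the barrier in electronic energy above the minimum at the reactant end of the path in the gas phase reads 21.0 kcal/mol at B3LYP-D3(BJ)/def2-SVP, 20.1 kcal/mol at B3LYP-D3(BJ)/6-31G(d), 21.3 kcal/mol at B3LYP-D3(BJ)/def2-TZVP, 27.2 kcal/mol at M06-2X/6-31G(d) and 25.9 kcal/mol at PBE0-D3(BJ)/def2-TZVP. The blind forecast of 28.0 kcal/mol for the barrier in electronic energy above the minimum at the reactant end of the path at PBE0-D3(BJ)/def2-TZVP//B3LYP-D3(BJ)/def2-SVP in the gas phase proved 2.1 kcal/mol too high.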